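The question asks how high the barrier of `C/[N+:5]([CH2-:4])=[CH:7]/c1ccc([N+](=O)[O-])cc1.C[C:9]#[C:3]Br>>C[N:5]1[CH2:4][C:9](C)=[C:3](Br)[C@@H:7]1c1ccc([N+](=O)[O-])cc1` is, and which of the several numbers for one saddle point that phrase means.

In `[CH2-:4]/[N+:5](C)=[CH:7]\c1ccc([N+](=O)[O-])cc1`, C7 carries the para-nitrophenyl group and a hydrogen, C4 is a bare methylene end, and N5 bears a methyl group between them. In `C[C:9]#[C:3]Br`, C9 carries a methyl group and C3 carries bromine. The bonds C7-C3 and C4-C9 must form. The product `CC1=C(Br)[C@H](c2ccc([N+](=O)[O-])cc2)N(C)C1` holds a five-membered ring that contains nitrogen. As drawn, from left to right, this step is a 1,3-dipolar cycloaddition of an azomethine ylide to an alkyne.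

From these structures the forecaster reasoned that the alkyne lacked a strongly polarizing group. The forecaster thought that the aryl group stabilized the ylide and that the orbital gap would be moderate. It expected a barrier typical of unactivated partners and above that of acrylate-type ones. For the overall energy, two new sigma bonds and a new ring should release a great deal. The forecaster reasoned that the alkyne's weaker pi bond would add to that gain and that the ylide's lost delocalization would cost some of it.

For the numbers that follow, unless the sentence names something else, read every energy as electronic energy at ωB97M-V/def2-TZVP on geometries from B3LYP-D3(BJ)/def2-SVP in the gas phase and every barrier as measured from the separated molecules. The calculation finds a 3.2 kcal/mol barrier at ωB97M-V/def2-TZVP//B3LYP-D3(BJ)/def2-SVP in the gas phase, in electronic energy, above the separated molecules. The blind forecast of 16.0 kcal/mol for the barrier in electronic energy above the separated molecules at ωB97M-V/def2-TZVP//B3LYP-D3(BJ)/def2-SVP in the gas phase turned out 12.8 kcal/mol too high.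

The same saddle point can be quoted in other kinds of energy. The first correction yields a 4.2 kcal/mol barrier at ωB97M-V/def2-TZVP//B3LYP-D3(BJ)/def2-SVP in the gas phase, in electronic energy with zero-point energy, above the separated molecules. Enthalpy is next, with a 3.9 kcal/mol barrier at ωB97M-V/def2-TZVP//B3LYP-D3(BJ)/def2-SVP in the gas phase, in enthalpy, above the separated molecules. Free energy then brings a 16.0 kcal/mol barrier at ωB97M-V/def2-TZVP//B3LYP-D3(BJ)/def2-SVP in the gas phase, in free energy (harmonic, 1 atm), above the separated molecules.

The treatment of low modes after Grimme places each vibration's entropy between that of a harmonic oscillator and that of a free rotor, closer to the rotor the softer the vibration, and it leaves zero-point energy and enthalpy harmonic. Treated that way, the step shows a 17.0 kcal/mol barrier at ωB97M-V/def2-TZVP//B3LYP-D3(BJ)/def2-SVP in the gas phase, in free energy (low modes after Grimme, 1 atm), above the separated molecules. The standard state comes last, and the harmonic treatment there gives a 14.1 kcal/mol barrier at ωB97M-V/def2-TZVP//B3LYP-D3(BJ)/def2-SVP in the gas phase, in free energy (harmonic, 1 M), above the separated molecules. The treatment after Grimme gives a 15.1 kcal/mol barrier at ωB97M-V/def2-TZVP//B3LYP-D3(BJ)/def2-SVP in the gas phase, in free energy (low modes after Grimme, 1 M), above the separated molecules.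

The count also has a second possible start, the complex of the two partners. From there the calculation yields a 10.0 kcal/mol barrier at ωB97M-V/def2-TZVP//B3LYP-D3(BJ)/def2-SVP in the gas phase, in electronic energy, above the complex of the two partners. The same start gives a 12.6 kcal/mol barrier at ωB97M-V/def2-TZVP//B3LYP-D3(BJ)/def2-SVP in the gas phase, in free energy (harmonic, 1 atm), above the complex of the two partners. With the low modes treated after Grimme, it gives an 11.6 kcal/mol barrier at ωB97M-V/def2-TZVP//B3LYP-D3(BJ)/def2-SVP in the gas phase, in free energy (low modes after Grimme, 1 atm), above the complex of the two partners. Counted from the complex of the two partners the barrier in electronic energy at B3LYP-D3(BJ)/def2-SVP in the gas phase is 8.1 kcal/mol higher than counted from the separated molecules. Keep basis-set superposition in mind: with a double-zeta basis, partners that sit close use each other's basis functions, so the complex and the saddle point both come out a few kcal/mol too low relative to the separated molecules.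

Now for where the step leads. The path ends with a -83.2 kcal/mol reaction energy at ωB97M-V/def2-TZVP//B3LYP-D3(BJ)/def2-SVP in the gas phase, in electronic energy, between the minima at the two ends of the path. The step also shows a -75.8 kcal/mol reaction energy at B3LYP-D3(BJ)/def2-SVP in the gas phase, in electronic energy, between the minima at the two ends of the path. The two sides have a -90.0 kcal/mol reaction energy at ωB97M-V/def2-TZVP//B3LYP-D3(BJ)/def2-SVP in the gas phase, in electronic energy, between the separate, relaxed molecules of the two sides. The blind forecast of -52.0 kcal/mol for the reaction energy in electronic energy between the separate, relaxed molecules of the two sides at ωB97M-V/def2-TZVP//B3LYP-D3(BJ)/def2-SVP in the gas phase turned out 38.0 kcal/mol too high.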